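I begin at the reactant end of the path, where no bond has started to change. Here is the step as drawn: `C[N:2]=[N+:5]=[N-:7].c1coc([C:6]#[CH:1])c1>>C[n:2]1[n:5][n:7][c:6](-c2ccco2)[cH:1]1`. As drawn, from left to right, this step is a 1,3-dipolar cycloaddition of an azide to an alkyne.

I read the left side. The azide chain runs N2, N5, N7. N2 carries the methyl group. N5 has the formal plus charge and N7 the formal minus charge. The alkyne has two carbons, C1 and C6. C1 carries a hydrogen. C6 carries the furan ring.

Now the right side. I see a five-membered ring, and I walk round it: N2, N5, N7, C6, C1, back to N2. The methyl group is still on N2. The furan ring is still on C6. The hydrogen is still on C1. No formal charge is left in the drawing.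

So I commit to the bonds. Two bonds form, N2-C1 and N7-C6. N2 bonds to C1, the carbon with the hydrogen. N7 bonds to C6, the carbon with the furan ring. No bond breaks as drawn. N5 stays between N2 and N7. C1-C6 is drawn triple on the left and stands in the ring on the right.

That is the drawing. Now I need a yardstick: what follows is electronic energy at B3LYP-D3(BJ)/def2-SVP in the gas phase, with each barrier counted from the complex of the two partners, wherever nothing else is named. For the bonds, the charges are IAO charges and the bond orders are of Wiberg's kind, in the IAO basis.

I look at N2 and C1, then at N7 and C6. The point at 2% of the stretch of the path in which the bonds change has an electronic energy at B3LYP-D3(BJ)/def2-SVP in the gas phase of 12.3 kcal/mol above the complex of the two partners, with 2.43 Å for N2-C1 (bond order 0.08), 2.59 Å for N7-C6 (0.06).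

Where does the transition state lie? The transition state is reached at 29% of the stretch of the path in which the bonds change.

How high does it stand? The path's own figure is a barrier that comes to 17.9 kcal/mol in electronic energy above the complex of the two partners at B3LYP-D3(BJ)/def2-SVP in the gas phase, and beside it stands a barrier that comes to 21.7 kcal/mol in electronic energy above the complex of the two partners at ωB97M-V/def2-TZVP//B3LYP-D3(BJ)/def2-SVP in the gas phase.

Is this transition state early or late? Early or late is judged here by the bond orders: on average the two forming bonds have come 21% of their way at the transition state (early under 40%, late over 60%), which makes it early; the place on the way, in per cent of the stretch, is a second measure. Along the path the bonds change in one stage.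

I move on along the path. I go back to N2-C1 and N7-C6. The point at 49% of the stretch of the path in which the bonds change has an electronic energy at B3LYP-D3(BJ)/def2-SVP in the gas phase of 11.1 kcal/mol above the complex of the two partners, with 1.92 Å for N2-C1 (bond order 0.59), 2.05 Å for N7-C6 (0.54).

From the point at 49% of that stretch the energy has 82.8 kcal/mol yet to fall to the minimum at the product end of the path. The calculation gives a reaction energy that comes to -71.7 kcal/mol in electronic energy between the minima at the two ends of the path at B3LYP-D3(BJ)/def2-SVP in the gas phase.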